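`[CH3:3][OH:9].c1coc([C:6](C2CC2)=[O:8])n1`

What do people mean by "the barrier" of this step, when one saddle point can be quoted as so many different numbers?

Let us start with the drawing. The ketone carbon C6 carries an oxazole ring and a cyclopropyl group, and its oxygen is O8. In the methanol partner, C3 carries H3 and O9 carries H9. The whole step is `[CH3:3][OH:9].c1coc([C:6](C2CC2)=[O:8])n1>>[CH2:3]=[O:9].c1coc([C@H:6](C2CC2)[OH:8])n1`. The step drawn here, read from left to right, is an uncatalysed transfer of two hydrogens from an alcohol to a carbonyl group. H3 moves from C3 to C6, and H9 moves from O9 to O8. Thus H3-C6 and H9-O8 form, while H3-C3 and O9-H9 break. C3-O9 rises to a double bond and C6-O8 drops to a single bond.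

The forecaster reasoned that no metal or acid would polarize the carbonyl. It mistakenly thought that the H3-C3 bond would be unactivated, when in fact the adjacent hydroxyl oxygen activates that bond as a hydride donor. It also reasoned that the oxazole ring and the cyclopropyl group would make the carbonyl less electrophilic by delocalizing into it, but it was probably mistaken about the oxazole, which is a net electron acceptor when attached at this position. Both hydrogens would have to bridge at once in a cyclic arrangement. For the overall energy, the forecaster weighed two opposing effects. Forming formaldehyde should be strongly uphill. Reducing the ketone should be downhill, though less so than usual because its conjugation would be lost. The net step should be uphill.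

To compare numbers, we first fix a convention: here the level is ωB97M-V/def2-TZVP//B3LYP-D3(BJ)/def2-SVP in the gas phase, energies are told in electronic energy and a barrier is measured from the separated molecules, save where something else is named. On that footing, the calculation arrives at a barrier of 34.2 kcal/mol in electronic energy above the separated molecules at ωB97M-V/def2-TZVP//B3LYP-D3(BJ)/def2-SVP in the gas phase. The blind forecast of 39.0 kcal/mol for the barrier in electronic energy above the separated molecules at ωB97M-V/def2-TZVP//B3LYP-D3(BJ)/def2-SVP in the gas phase lies 4.8 kcal/mol over the calculated value.

Now change the kind of energy, one step at a time. The first stop is a barrier of 31.4 kcal/mol in electronic energy with zero-point energy above the separated molecules at ωB97M-V/def2-TZVP//B3LYP-D3(BJ)/def2-SVP in the gas phase. Next comes a barrier of 30.4 kcal/mol in enthalpy above the separated molecules at ωB97M-V/def2-TZVP//B3LYP-D3(BJ)/def2-SVP in the gas phase. Moving on to free energy, we reach a barrier of 43.2 kcal/mol in free energy (harmonic, 1 atm) above the separated molecules at ωB97M-V/def2-TZVP//B3LYP-D3(BJ)/def2-SVP in the gas phase. The other standard state gives a barrier of 41.3 kcal/mol in free energy (harmonic, 1 M) above the separated molecules at ωB97M-V/def2-TZVP//B3LYP-D3(BJ)/def2-SVP in the gas phase.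

The treatment of low modes after Grimme gives each vibration an entropy between that of a harmonic oscillator and that of a free rotor, closer to the rotor the softer the vibration, while zero-point energy and enthalpy stay harmonic. With that treatment, the step has a barrier of 43.6 kcal/mol in free energy (low modes after Grimme, 1 atm) above the separated molecules at ωB97M-V/def2-TZVP//B3LYP-D3(BJ)/def2-SVP in the gas phase. The companion value is a barrier of 41.7 kcal/mol in free energy (low modes after Grimme, 1 M) above the separated molecules at ωB97M-V/def2-TZVP//B3LYP-D3(BJ)/def2-SVP in the gas phase.

Now let us turn to the level of theory. With the saddle point and the minima on both sides kept as optimised at B3LYP-D3(BJ)/def2-SVP, the barrier in electronic energy above the separated molecules in the gas phase comes to 25.6 kcal/mol at B3LYP-D3(BJ)/def2-SVP, 31.1 kcal/mol at B3LYP-D3(BJ)/def2-TZVP, 33.4 kcal/mol at M06-2X/6-311+G(d,p) and 34.2 kcal/mol at ωB97M-V/def2-TZVP. Staying with one functional, set against B3LYP-D3(BJ)/def2-SVP, B3LYP-D3(BJ)/def2-TZVP//B3LYP-D3(BJ)/def2-SVP raises the barrier, counted from the separated molecules, by 5.5 kcal/mol; both barriers are in electronic energy in the gas phase. Changing functional and basis set together, set against B3LYP-D3(BJ)/def2-SVP, M06-2X/6-311+G(d,p)//B3LYP-D3(BJ)/def2-SVP raises the barrier, counted from the separated molecules, by 7.8 kcal/mol; both barriers are in electronic energy in the gas phase.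

Finally, let us see where the step leads. The path ends with a reaction energy that comes to 14.2 kcal/mol in electronic energy between the minima at the two ends of the path at B3LYP-D3(BJ)/def2-SVP in the gas phase. The same path shows a reaction energy that comes to 11.2 kcal/mol in electronic energy between the minima at the two ends of the path at ωB97M-V/def2-TZVP//B3LYP-D3(BJ)/def2-SVP in the gas phase. The free molecules give a reaction energy that comes to 9.2 kcal/mol in electronic energy between the separate, relaxed molecules of the two sides at ωB97M-V/def2-TZVP//B3LYP-D3(BJ)/def2-SVP in the gas phase. The blind forecast of 12.0 kcal/mol for the reaction energy in electronic energy between the separate, relaxed molecules of the two sides at ωB97M-V/def2-TZVP//B3LYP-D3(BJ)/def2-SVP in the gas phase lies 2.8 kcal/mol over the calculated value.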